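On the board stands `Br[C:1]([CH:3]=[CH2:4])=[CH2:7].C/[N:8]=[CH:6]/c1ccncc1>>C[N:8]1[CH2:4][CH:3]=[C:1](Br)[CH2:7][C@@H:6]1c1ccncc1`, and the two new bonds are C7-C6 and C4-N8. The rest we read off the structures: C7-C1 drops to a single bond, C3-C4 drops to a single bond and C6-N8 drops to a single bond, while C1-C3 rises to a double bond. Bromine stays on C1, the methyl group stays on N8, and the pyridine ring stays on C6. The product carries a ring of six atoms: N8, C4, C3, C1, C7 and C6.

As drawn, from left to right, this step is a hetero-Diels-Alder reaction of a diene with a heterodienophile.

The calculation optimises the saddle point and the minima on both sides at B3LYP-D3(BJ)/def2-SVP. At that saddle point the reacting atoms form a ring of six atoms, and the shape is endo. Every other level we bring to the board is a single point on those geometries. How high does the saddle point stand above the separated molecules? What number does each level give for it? And how far does each number stand from the reference?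

What follows is electronic energy at B3LYP-D3(BJ)/def2-SVP in the gas phase, with each barrier counted from the separated molecules, wherever nothing else is named. We start with a 15.8 kcal/mol barrier above the separated molecules, in electronic energy at B3LYP-D3(BJ)/def2-SVP in the gas phase. Next on the board we write a 16.6 kcal/mol barrier above the separated molecules, in electronic energy at B3LYP-D3(BJ)/6-31G(d)//B3LYP-D3(BJ)/def2-SVP in the gas phase. Beside it goes a 20.1 kcal/mol barrier above the separated molecules, in electronic energy at B3LYP-D3(BJ)/def2-TZVP//B3LYP-D3(BJ)/def2-SVP in the gas phase. Then comes a 13.8 kcal/mol barrier above the separated molecules, in electronic energy at PBE0-D3(BJ)/def2-SVP//B3LYP-D3(BJ)/def2-SVP in the gas phase. The closing entry in this column is a 17.1 kcal/mol barrier above the separated molecules, in electronic energy at PBE0-D3(BJ)/def2-TZVP//B3LYP-D3(BJ)/def2-SVP in the gas phase.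

Now the two ends of the step, with the same five levels in the same order. We begin this second column with a -32.6 kcal/mol reaction energy between the separate, relaxed molecules of the two sides, in electronic energy at B3LYP-D3(BJ)/def2-SVP in the gas phase. Under it we write a -31.9 kcal/mol reaction energy between the separate, relaxed molecules of the two sides, in electronic energy at B3LYP-D3(BJ)/6-31G(d)//B3LYP-D3(BJ)/def2-SVP in the gas phase. The third entry is a -25.0 kcal/mol reaction energy between the separate, relaxed molecules of the two sides, in electronic energy at B3LYP-D3(BJ)/def2-TZVP//B3LYP-D3(BJ)/def2-SVP in the gas phase. Then comes a -42.4 kcal/mol reaction energy between the separate, relaxed molecules of the two sides, in electronic energy at PBE0-D3(BJ)/def2-SVP//B3LYP-D3(BJ)/def2-SVP in the gas phase. The column closes with a -36.1 kcal/mol reaction energy between the separate, relaxed molecules of the two sides, in electronic energy at PBE0-D3(BJ)/def2-TZVP//B3LYP-D3(BJ)/def2-SVP in the gas phase.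

We go back to the barriers and take the single points one at a time, in the order we wrote them. With B3LYP-D3(BJ)/def2-SVP as the reference, B3LYP-D3(BJ)/6-31G(d)//B3LYP-D3(BJ)/def2-SVP moves the barrier, counted from the separated molecules, by no more than 0.8 kcal/mol, in electronic energy in the gas phase: the two values count as about the same. We move along to the next entry: with B3LYP-D3(BJ)/def2-SVP as the reference, B3LYP-D3(BJ)/def2-TZVP//B3LYP-D3(BJ)/def2-SVP gives a barrier, counted from the separated molecules, that is 4.3 kcal/mol higher, in electronic energy in the gas phase. Then the third: with B3LYP-D3(BJ)/def2-SVP as the reference, PBE0-D3(BJ)/def2-SVP//B3LYP-D3(BJ)/def2-SVP gives a barrier, counted from the separated molecules, that is 2.0 kcal/mol lower, in electronic energy in the gas phase. And to close the column, with B3LYP-D3(BJ)/def2-SVP as the reference, PBE0-D3(BJ)/def2-TZVP//B3LYP-D3(BJ)/def2-SVP gives a barrier, counted from the separated molecules, that is 1.3 kcal/mol higher, in electronic energy in the gas phase.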